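Notes to self on the hydrogen shift in `C=C(/C=C\C)c1cccc(F)c1`, labelled `Fc1cccc([C:4](=[CH2:3])/[CH:6]=[CH:1]\[CH3:7])c1`.

Start with what sits where. C4 carries the fluorophenyl ring, with the fluorine meta to the point of attachment. C4 is also double-bonded to the terminal methylene C3 and single-bonded to C6. C6 is double-bonded to C1, and C1 bears the methyl carbon C7, one of whose hydrogens is H7. The geometry drawn at the C6 to C1 double bond puts C7 on the same side as C4. The chain therefore reads C3, C4, C6, C1, C7, with H7 at one end and the methylene at the other.

The product is `Fc1cccc(/[C:4]([CH3:3])=[CH:6]/[CH:1]=[CH2:7])c1`. Reading one drawing against the other: H7-C3 forms and H7-C7 breaks, one bond each way. C7-C1 rises to a double bond, and C6-C4 rises to a double bond. C1-C6 drops to a single bond, and C4-C3 drops to a single bond. C3 ends as a methyl group on C4, C7 ends as a terminal methylene, and the aryl ring stays on C4 throughout. Whole step for reference: `Fc1cccc([C:4](=[CH2:3])/[CH:6]=[CH:1]\[CH3:7])c1>>Fc1cccc(/[C:4]([CH3:3])=[CH:6]/[CH:1]=[CH2:7])c1`.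

Bookkeeping, needed once energies come in: the level is B3LYP-D3(BJ)/def2-SVP in the gas phase and the energies are given in electronic energy, unless something else is named; a barrier is counted from the reactant at its lowest located minimum. The saddle point and the minima on both sides were optimised there, and every other level is a single point on those structures.

Open questions. How high is the barrier for moving H7 from C7 to C3? What does each of the three other levels do to that number? What does each give for the reaction energy?

Shifts come ahead of the absolute values, taking the related level, then the two other dispersion-corrected ones. For the first change, in electronic energy in the gas phase, the change from B3LYP-D3(BJ)/def2-SVP to B3LYP/6-31G(d)//B3LYP-D3(BJ)/def2-SVP moves the barrier, counted from the reactant at its lowest located minimum, by 0.7 kcal/mol, which counts as about the same. For the second, in electronic energy in the gas phase, the change from B3LYP-D3(BJ)/def2-SVP to PBE0-D3(BJ)/def2-SVP//B3LYP-D3(BJ)/def2-SVP lowers the barrier, counted from the reactant at its lowest located minimum, by 1.7 kcal/mol. For the third, in electronic energy in the gas phase, the change from B3LYP-D3(BJ)/def2-SVP to ωB97X-D/def2-SVP//B3LYP-D3(BJ)/def2-SVP raises the barrier, counted from the reactant at its lowest located minimum, by 2.6 kcal/mol.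

Now the barriers themselves, same order of levels. At the geometry's own level the computed value is a barrier of 32.5 kcal/mol in electronic energy above the reactant at its lowest located minimum at B3LYP-D3(BJ)/def2-SVP in the gas phase. Next comes a barrier of 33.3 kcal/mol in electronic energy above the reactant at its lowest located minimum at B3LYP/6-31G(d)//B3LYP-D3(BJ)/def2-SVP in the gas phase. The third entry is a barrier of 30.8 kcal/mol in electronic energy above the reactant at its lowest located minimum at PBE0-D3(BJ)/def2-SVP//B3LYP-D3(BJ)/def2-SVP in the gas phase. The fourth is a barrier of 35.1 kcal/mol in electronic energy above the reactant at its lowest located minimum at ωB97X-D/def2-SVP//B3LYP-D3(BJ)/def2-SVP in the gas phase.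

Reaction energies, kept apart from the barriers. The calculation finds a reaction energy of -3.2 kcal/mol in electronic energy between the separate, relaxed molecules of the two sides at B3LYP-D3(BJ)/def2-SVP in the gas phase. The single points then yield a reaction energy of -4.5 kcal/mol in electronic energy between the separate, relaxed molecules of the two sides at B3LYP/6-31G(d)//B3LYP-D3(BJ)/def2-SVP in the gas phase. After that stands a reaction energy of -3.2 kcal/mol in electronic energy between the separate, relaxed molecules of the two sides at PBE0-D3(BJ)/def2-SVP//B3LYP-D3(BJ)/def2-SVP in the gas phase. The final one is a reaction energy of -2.0 kcal/mol in electronic energy between the separate, relaxed molecules of the two sides at ωB97X-D/def2-SVP//B3LYP-D3(BJ)/def2-SVP in the gas phase.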